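How far does the barrier of this ring-forming step depend on the way it is computed, and what do I allow for on a next step of the same kind?

Look at what sits at the reacting atoms in `CN(C[CH:7]=[O:2])[CH3:4]>>CN1C[CH:7]([OH:2])[CH2:4]1`. C4 is a methyl carbon on the nitrogen of a tertiary amine, and H4 is one of its three hydrogens. The same nitrogen carries a second methyl group and a methylene group. That methylene group links the nitrogen to C7, the carbon of an aldehyde group, which bears one hydrogen and is doubly bonded to O2. The reactant is one molecule, and the methyl carbon and the aldehyde group that react both belong to it. C4 and C7 are separated by two atoms in the chain, the nitrogen and the methylene carbon.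

Steps of two public data sets, computed anew, with the same pattern of forming, breaking and order-changing bonds between the same elements make up its class.

Now for the bonds that change. Two bonds form in this step and one breaks. C4-H4 breaks, and O2-H4 forms at the aldehyde oxygen. C4-C7 forms between the methyl carbon and the aldehyde carbon. C7-O2 drops to a single bond. At the saddle point the reacting atoms C4, H4, O2 and C7 form a ring of four atoms. The hydrogen on C7 stays where it is, the methylene carbon keeps its two hydrogens, and the nitrogen keeps its three bonds to carbon. Neither side of the drawn reaction carries a formal charge.

The product `CN1C[CH:7]([OH:2])[CH2:4]1` has a new ring of four atoms, made up of the nitrogen, the methylene carbon, C7 and C4. C7 now bears a hydroxyl group, and C4 is a ring methylene carbon.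

The geometries come from B3LYP-D3(BJ)/def2-SVP; the barriers, electronic energies in the gas phase, count from the minimum at the reactant end of the path.

This step's barrier is 90.1 kcal/mol at M06-2X/def2-TZVP and 90.0 kcal/mol at ωB97M-V/def2-TZVP: it moves by -0.1 kcal/mol.

Its class, 95 steps computed alike, has a median of -0.4 kcal/mol for that change, with eight of ten from -1.8 kcal/mol to +0.6 kcal/mol: this step lies inside that span.

A small median move, -0.4 kcal/mol: what counts on a next step of this class computed alike is the allowance, 1.4 kcal/mol around the barrier at M06-2X/def2-TZVP with the median added: it held in eight of ten or more of these steps.

This step's own sum, 89.7 kcal/mol, misses its barrier at ωB97M-V/def2-TZVP by 0.3 kcal/mol: within the allowance; taken as it is, the barrier at M06-2X/def2-TZVP misses that at ωB97M-V/def2-TZVP by 0.1 kcal/mol; this step is itself among the 95 steps counted.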